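`C[Si](C)(C)c1ccc[c:9]([C:1](=O)[N:8]=[N+:3]=[N-:2])c1`

What happens to the bonds of this step, and where does the step stand within its class? The carbonyl carbon C1 sits on the ring carbon C9, and C1 also carries an oxygen and the azide chain N8, N3, N2, as the reaction shows: `C[Si](C)(C)c1ccc[c:9]([C:1](=O)[N:8]=[N+:3]=[N-:2])c1>>C[Si](C)(C)c1ccc[c:9]([N:8]=[C:1]=O)c1.[N:3]#[N:2]`. The step drawn here, read from left to right, is a Curtius rearrangement.

The reactant `C[Si](C)(C)c1ccc[c:9]([C:1](=O)[N:8]=[N+:3]=[N-:2])c1` is an acyl azide, a benzoyl azide whose benzene ring carries a trimethylsilyl group meta to C9. C9 bears no hydrogen; its neighbours are C1 and two ring carbons. N8 is the azide nitrogen bonded to C1, carries no formal charge, and has a double bond to N3. N3 carries a formal positive charge and N2 a formal negative charge, and a double bond joins them.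

Two molecules stand on the product side. One, `C[Si](C)(C)c1ccc[c:9]([N:8]=[C:1]=O)c1`, is an aryl isocyanate: C9 is bonded to N8, N8 has a double bond to C1, and C1 has a double bond to its oxygen. The other, `[N:3]#[N:2]`, is dinitrogen, built from N3 and N2, and it carries no formal charges.

One bond is new: C9-N8 forms, and the ring carbon now bears nitrogen. Two bonds are gone: C9-C1 breaks and N8-N3 breaks. C1-N8, single in the reactant, rises to a double bond. N3-N2, double in the reactant, is a triple bond in dinitrogen.

Both levels are run on one set of geometries, from B3LYP-D3(BJ)/def2-SVP; reaction energies are differences between the separate, relaxed molecules of the two sides; the comparison is of electronic energies in the gas phase. At B3LYP-D3(BJ)/def2-SVP this step's reaction energy is -43.9 kcal/mol; at ωB97M-V/def2-TZVP it is -53.0 kcal/mol; that is a shift of -9.1 kcal/mol. Within the class, over 224 counted steps, the shift has a median of -9.1 kcal/mol, eight of ten from -9.6 kcal/mol to -8.6 kcal/mol; among those counted, this step lies inside that span. As to a further step of the class, the class's rule gives that step's reaction energy at ωB97M-V/def2-TZVP as the one at B3LYP-D3(BJ)/def2-SVP less 9.1 kcal/mol, usually to within 0.5 kcal/mol, as far as that span reaches from the median; that margin is on the change of level alone. Worked on this step, -43.9 kcal/mol less 9.1 kcal/mol makes -53.0 kcal/mol: the value at ωB97M-V/def2-TZVP, to the tenth.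

How often such an estimate holds was counted on some computed cases of the class; for further cases it may hold less often.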